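Which bonds change in the step `COC(=O)O[C:1]1=[CH:8][C@H:2](C)[S:4](=O)(=O)[CH2:9]1>>COC(=O)O[C:1](/[CH:8]=[CH:2]/C)=[CH2:9].O=[S:4]=O`, and how does its barrier depend on the way it is calculated? C1 bears the methyl carbonate group, attached through a single oxygen atom, and is doubly bonded to C8, which bears one hydrogen. C2, next to C8, bears a methyl group and one hydrogen and is a stereocentre as drawn. C9 is a methylene carbon between C1 and S4, and S4 bears two oxo oxygens. The ring of the reactant has five members: C1, C8, C2, S4 and C9. As drawn, from left to right, this step is a cheletropic loss of sulfur dioxide from a 3-sulfolene to a diene.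

S4 is bonded to carbon at two places, C2 and C9, and these are the two bonds that go: C2-S4 breaks and C9-S4 breaks. S4 leaves with its two oxygens as `O=S=O`, a molecule with no carbon in it. The four carbons C2, C8, C1 and C9 stay linked in that sequence, so the ring opens to an unbroken chain. The methyl carbonate group and the methyl group on C2 stand unchanged on both sides of the arrow, and each carbon of the chain keeps the hydrogens it has as drawn. Along the chain, C8-C1 drops to a single bond, C2-C8 rises to a double bond, and C1-C9 rises to a double bond. In the diene `[CH2:9]=[C:1](/[CH:8]=[CH:2]/C)OC(=O)OC`, C9 is now a terminal methylene carbon and C1 an inner diene carbon bearing the carbonate group. C2 is no stereocentre any longer: its new double bond is drawn E, with the methyl group and C1 on opposite sides.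

The geometries come from B3LYP-D3(BJ)/def2-SVP; the barriers, electronic energies in the gas phase, count from the reactant at its lowest located minimum. The barrier of this step: 19.2 kcal/mol at B3LYP-D3(BJ)/def2-SVP; 22.6 kcal/mol at B3LYP-D3(BJ)/def2-TZVP; the move, +3.4 kcal/mol. Its class, 477 steps computed alike, has a median of +5.2 kcal/mol for that change, with eight of ten from +3.7 kcal/mol to +6.3 kcal/mol: this step lies under the lower end of that span. A next step of this class computed alike: its barrier at B3LYP-D3(BJ)/def2-SVP plus the class's median, give or take 1.5 kcal/mol, is what to expect at B3LYP-D3(BJ)/def2-TZVP: it held in eight of ten or more of these steps. Tried on this step: 24.4 kcal/mol expected, 22.6 kcal/mol found at B3LYP-D3(BJ)/def2-TZVP: off by 1.8 kcal/mol, outside the allowance. On the same geometries the more reliable ωB97M-V/def2-TZVP gives this step a barrier of 31.9 kcal/mol.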